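`C[C:10](C)=[CH2:3].Clc1ccc([C:1](=[O:8])[O:6][OH:7])cc1`

The bonds C3-O7, C10-O7 and H7-O8 have to be made and the bonds O7-H7 and O7-O6 have to be broken in `C[C:10](C)=[CH2:3].Clc1ccc([C:1](=[O:8])[O:6][OH:7])cc1>>C[C:10]1(C)[CH2:3][O:7]1.Clc1ccc([C:1]([OH:8])=[O:6])cc1`. As drawn, from left to right, this step is an epoxidation of an alkene by a peracid (the Prilezhaev reaction). The alkene `[CH2:3]=[C:10](C)C` carries two methyl groups on C10 and has C3 as its methylene end. In the peracid `[O:8]=[C:1]([O:6][OH:7])c1ccc(Cl)cc1`, O7 is the outer oxygen of the peroxy chain: it holds H7 and is joined to O6. O6 is joined to C1, which also bears O8 as its carbonyl oxygen and a benzene ring with a chlorine para to C1. That ring passes through the step unchanged. O7 leaves the chain and bridges C3 and C10, which closes the three-membered ring of `C[C:10]1(C)[CH2:3][O:7]1`. H7 moves from O7 to O8. In the acid `[O:6]=[C:1]([OH:8])c1ccc(Cl)cc1`, O6 is the carbonyl oxygen and O8 carries the former H7. C1-O8 drops to a single bond, O6-C1 rises to a double bond, and C3-C10 drops to a single bond.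

The saddle point and the minima on both sides were optimised at B3LYP-D3(BJ)/def2-SVP, and each other level is a single point on those geometries. How high does the barrier of this one saddle point come out at each level? What reaction energy does each level give? And how far does each barrier stand from the value at the geometry's own level?

Here the level is B3LYP-D3(BJ)/def2-SVP in the gas phase, energies are told in electronic energy and a barrier is measured from the separated molecules, save where something else is named. The step has a barrier that comes to 9.5 kcal/mol above the separated molecules, in electronic energy at B3LYP-D3(BJ)/def2-SVP in the gas phase. Taking the levels in turn, the single points open with a barrier that comes to 13.7 kcal/mol above the separated molecules, in electronic energy at B3LYP/def2-SVP//B3LYP-D3(BJ)/def2-SVP in the gas phase. Next comes a barrier that comes to 7.6 kcal/mol above the separated molecules, in electronic energy at B3LYP-D3(BJ)/6-31G(d)//B3LYP-D3(BJ)/def2-SVP in the gas phase. The calculation then yields a barrier that comes to 21.5 kcal/mol above the separated molecules, in electronic energy at M06-2X/6-31G(d)//B3LYP-D3(BJ)/def2-SVP in the gas phase. The two remaining single points give a barrier that comes to 19.8 kcal/mol above the separated molecules, in electronic energy at ωB97M-V/def2-TZVP//B3LYP-D3(BJ)/def2-SVP in the gas phase and a barrier that comes to 19.8 kcal/mol above the separated molecules, in electronic energy at ωB97X-D/def2-TZVP//B3LYP-D3(BJ)/def2-SVP in the gas phase.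

Now the reaction energies, in the same order of levels. The step as drawn carries a reaction energy of -50.0 kcal/mol between the separate, relaxed molecules of the two sides, in electronic energy at B3LYP-D3(BJ)/def2-SVP in the gas phase. The single points open with a reaction energy of -50.2 kcal/mol between the separate, relaxed molecules of the two sides, in electronic energy at B3LYP/def2-SVP//B3LYP-D3(BJ)/def2-SVP in the gas phase. Next comes a reaction energy of -48.3 kcal/mol between the separate, relaxed molecules of the two sides, in electronic energy at B3LYP-D3(BJ)/6-31G(d)//B3LYP-D3(BJ)/def2-SVP in the gas phase. After that stands a reaction energy of -56.1 kcal/mol between the separate, relaxed molecules of the two sides, in electronic energy at M06-2X/6-31G(d)//B3LYP-D3(BJ)/def2-SVP in the gas phase. The two remaining single points give a reaction energy of -52.0 kcal/mol between the separate, relaxed molecules of the two sides, in electronic energy at ωB97M-V/def2-TZVP//B3LYP-D3(BJ)/def2-SVP in the gas phase and a reaction energy of -52.9 kcal/mol between the separate, relaxed molecules of the two sides, in electronic energy at ωB97X-D/def2-TZVP//B3LYP-D3(BJ)/def2-SVP in the gas phase.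

The barriers can now be set against the geometry's own level. As for the dispersion term, at B3LYP-D3(BJ)/def2-SVP, in electronic energy, the D3(BJ) dispersion term lowers the barrier, counted from the separated molecules, by 4.2 kcal/mol. For the single points in their order, going from B3LYP-D3(BJ)/def2-SVP to B3LYP-D3(BJ)/6-31G(d)//B3LYP-D3(BJ)/def2-SVP, in electronic energy in the gas phase, lowers the barrier, counted from the separated molecules, by 1.9 kcal/mol. Next, going from B3LYP-D3(BJ)/def2-SVP to M06-2X/6-31G(d)//B3LYP-D3(BJ)/def2-SVP, in electronic energy in the gas phase, raises the barrier, counted from the separated molecules, by 12.0 kcal/mol. Of the two remaining levels, going from B3LYP-D3(BJ)/def2-SVP to ωB97M-V/def2-TZVP//B3LYP-D3(BJ)/def2-SVP, in electronic energy in the gas phase, raises the barrier, counted from the separated molecules, by 10.3 kcal/mol, and going from B3LYP-D3(BJ)/def2-SVP to ωB97X-D/def2-TZVP//B3LYP-D3(BJ)/def2-SVP, in electronic energy in the gas phase, raises the barrier, counted from the separated molecules, by 10.3 kcal/mol.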